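`C[N+:1](C)(C)[N-:4][C:8](=O)[CH:5]1CC1`

Three methyl groups sit on N1, and a carbonyl group stands next to N4, in the reaction as drawn: `C[N+:1](C)(C)[N-:4][C:8](=O)[CH:5]1CC1>>C[N:1](C)C.O=[C:8]=[N:4][CH:5]1CC1`. The step drawn here, read from left to right, is a Curtius-type rearrangement of an N-acyl aminimide, the carbon group passing from the acyl carbon to nitrogen as the tertiary amine leaves.

The left side is a single molecule, `C[N+:1](C)(C)[N-:4][C:8](=O)[CH:5]1CC1`, neutral overall, with a formal positive charge on N1 and a formal negative charge on the neighbouring N4. Its carbon ring has three members. C5 is the ring carbon that bears one hydrogen, and it is bonded to two methylene carbons and to C8, which also holds the carbonyl oxygen. The right side is two neutral molecules. One is trimethylamine, `C[N:1](C)C`, with N1 uncharged and bonded to its three methyl groups alone. The other is cyclopropyl isocyanate, `O=[C:8]=[N:4][CH:5]1CC1`, in which a straight run of oxygen, C8 and N4 ends at the ring. On the product side, C5-N4 is the new bond. C5-C8 is gone, and N4-N1 is gone. C8-N4 rises to a double bond. C8 ends with two neighbours, N4 and oxygen, and a double bond to each.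

The two levels differ in how the energy is computed, not in the structures: the geometries are those of B3LYP-D3(BJ)/def2-SVP; by reaction energy is meant the difference between the separate, relaxed molecules of the two sides; the comparison is of electronic energies in the gas phase. From B3LYP/def2-SVP to B3LYP-D3(BJ)/def2-SVP this step's reaction energy goes from -22.2 kcal/mol to -14.7 kcal/mol: the reaction energy shifts by +7.5 kcal/mol. Over 33 counted steps of this class, the same change of level shifts the reaction energy by +7.6 kcal/mol in the median, by +7.3 kcal/mol to +8.0 kcal/mol in eight of ten; this step, one of those counted, lies inside that span. With a further step of this class in hand, the class's rule gives that step's reaction energy at B3LYP-D3(BJ)/def2-SVP as the one at B3LYP/def2-SVP plus 7.6 kcal/mol, usually to within 0.4 kcal/mol (how far that span reaches from its median); such a margin covers the move from one level to the other and says nothing of the error left at the second. Applied to this step, the rule turns -22.2 kcal/mol into -14.6 kcal/mol (plus 7.6 kcal/mol); the value computed at B3LYP-D3(BJ)/def2-SVP is -14.7 kcal/mol, 0.1 kcal/mol away, inside the margin; if the 7.6 kcal/mol is left out, the gap comes to 7.5 kcal/mol.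

How often such an estimate holds was counted on some computed cases of the class; for further cases it may hold less often.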